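A: The bonds to settle are those of `C[C:5]1(C)[C:6](=O)[O:8][C@H:7]1c1ccc(Br)cc1>>C[C:5](C)=[CH:7]c1ccc(Br)cc1.O=[C:6]=[O:8]`: C5-C6 and C7-O8 break, C5-C7 rises to a double bond, and O8-C6 rises to a double bond.

B: Does anything form between atoms that were apart in the reactant?

A: Nothing of that kind. The reactant `C[C:5]1(C)[C:6](=O)[O:8][C@H:7]1c1ccc(Br)cc1` holds a four-membered ring. Go round it and you meet C5, C6, O8, C7 and then C5 again, and all four of those links are on the list.

B: What sits on each of those atoms?

A: C5 carries two methyl groups, C6 is the carbonyl carbon with its outer oxygen, O8 is the ring oxygen, and C7 carries one hydrogen and the para-bromophenyl group.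

B: Which ring bonds are lost, then?

A: C5-C6 and C7-O8 stand opposite each other in the ring, and they are the two that break. The other two sides, C5-C7 and O8-C6, stay in place and each gains double-bond character.

B: Where does that leave the atoms?

A: The ring opens into two molecules: C5 and C7 end up in the alkene `CC(C)=Cc1ccc(Br)cc1`, and C6 and O8 end up in carbon dioxide, `O=C=O`.

B: Does any hydrogen shift along the way?

A: None does. C7 has its one hydrogen on both sides, the methyl groups stay on C5, and the aryl ring with its bromine is untouched.

B: And the stereocentre?

A: C7 is the only stereocentre drawn in the reactant, and neither product has one.

B: Any formal charges to keep track of?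

A: None on either side. Each of the four ring atoms gives up one bond and takes up bond order with its other ring neighbour.

B: How high is the barrier for this step?

A: Each number in a solvent rests on single points at the gas-phase geometries, in electronic energy at B3LYP-D3(BJ)/def2-SVP, and is set against the gas phase; the barrier is counted from the minimum at the reactant end of the path; up to 0.5 kcal/mol counts as about the same. For this ring opening the calculation finds a barrier of 37.0 kcal/mol in the gas phase.

B: In the conductor-like model acetonitrile lowers the barrier by 4.7 kcal/mol and toluene lowers it by 2.4 kcal/mol.

A: In SMD acetonitrile lowers the barrier by 4.0 kcal/mol and toluene lowers it by 1.8 kcal/mol.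

B: The two continuum models part most for acetonitrile: SMD gives a barrier 0.7 kcal/mol higher than the conductor-like model.

A: Charges are IAO charges.

B: The labelled atoms are the four ring atoms as drawn, C5, C6, C7 and O8, where C5-C6 and C7-O8 break, and C5-C7 and O8-C6 rise to double bonds.

A: At the transition state the labelled atoms bear 0.24 e more charge, signs aside, than at the reactant end of the path. Of every 100 steps computed alike whose labelled atoms bear over 0.10 e more charge, signs aside, at the transition state, acetonitrile in the conductor-like model lowers the barrier in 62, leaves it about the same in 21 and raises it in 17: this step is one of the 62 with the lower barrier; in SMD acetonitrile lowers this step's barrier. On the same geometries the more reliable ωB97M-V/def2-TZVP gives this step a gas-phase barrier of 44.1 kcal/mol.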